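`COC(=O)[C:5]1=[CH:1][CH:4]=[CH:7][CH2:9][S:6]1>>COC(=O)[C:5](/[CH:1]=[CH:4]\[CH:7]=[CH2:9])=[S:6]`

`C1CC([C:5]2=[CH:1][CH:4]=[CH:7][CH2:9][S:6]2)C1>>C1CC([C:5](=[S:6])/[CH:1]=[CH:4]\[CH:7]=[CH2:9])C1`

As drawn, from left to right, either reaction is a six-electron ring opening of a 2H-thiopyran, in which the bond from sulfur to the saturated ring carbon breaks, to an open-chain thiocarbonyl compound with a cis middle double bond.

Both reactions share the same ring and the same bond changes. Each reactant holds a six-membered ring of one sulfur atom and five carbon atoms, with two ring double bonds and one saturated ring carbon. Going round the ring, S6 is bonded to C5, C5 to C1, C1 to C4, C4 to C7, C7 to C9, and C9 back to S6; the drawn double bonds are C1-C5 and C7-C4, and C9 is the methylene carbon. In both the methoxycarbonyl member and the cyclobutyl member, S6-C9 breaks, and no bond forms between atoms that were apart. As drawn, C1-C5 and C7-C4 each drop to a single bond, while S6-C5, C4-C1 and C9-C7 each rise to a double bond. The one group that differs stands on C5, an atom whose bonds change order, next to the sulfur that loses its bond to C9. The methoxycarbonyl member has a methoxycarbonyl group there, joined through its carbonyl carbon; the cyclobutyl member has a cyclobutyl group, joined through a ring carbon. Each product is an unbranched chain running from a methylene end at C9 through C7, C4 and C1 to C5, which keeps its group and is doubly bonded to S6.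

The zero of both barriers is the reactant at its lowest located minimum; the geometries come from B3LYP-D3(BJ)/def2-SVP for both kinds of energy, the harmonic frequencies from the same level; which barrier is the lower is said only for gaps over 1.0 kcal/mol; the numbers compared are barriers at B3LYP-D3(BJ)/def2-SVP in the gas phase; 298.15 K and 1 atm, ideal gas, are the conditions of the free energies.

In electronic energy, the methoxycarbonyl member has a barrier of 28.5 kcal/mol and the cyclobutyl member one of 27.1 kcal/mol; between the two lies a gap of 1.4 kcal/mol, the cyclobutyl member being the lower.

The methoxycarbonyl member comes to a barrier of 26.8 kcal/mol in free energy, the cyclobutyl member to one of 25.5 kcal/mol: the two lie 1.3 kcal/mol apart, and the cyclobutyl member has the lower barrier.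

The change from electronic energy to free energy moves the methoxycarbonyl member's barrier by -1.7 kcal/mol and the cyclobutyl member's by -1.6 kcal/mol; the cyclobutyl member's barrier less the methoxycarbonyl member's makes a gap of -1.4 kcal/mol before the change and of -1.3 kcal/mol after, a move of 0.1 kcal/mol.

Over 263 counted pairs, made of 242 reactions of this class, a single barrier moves by a median of 1.6 kcal/mol, the gap of a pair by a median of 0.2 kcal/mol, signs left aside; eight of ten gaps keep within 0.7 kcal/mol; where the gap is called in electronic energy, in 160 pairs, the order holds in free energy in 150, turns in none and is too close to call in 10; this pair is among those counted.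

With a further pair of the class in view, what the gap is in electronic energy serves as the estimate in free energy, and 0.7 kcal/mol is what eight of ten keep within; a single barrier is another matter: its median move, 1.6 kcal/mol, is at least twice the gap's, 0.2 kcal/mol; none of these numbers says how accurate the harmonic treatment is.

With 0.1 kcal/mol, the move of this pair's gap lies within the 0.7 kcal/mol that eight of ten keep; the pair's order holds: the cyclobutyl member has the lower barrier in electronic energy and in free energy.

How often such an estimate holds was counted on some computed cases of the class; for further cases it may hold less often.

With the geometries unchanged, a better level, ωB97M-V/def2-TZVP, gives electronic barriers of 35.8 kcal/mol for the methoxycarbonyl member and 34.1 kcal/mol for the cyclobutyl member.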